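How high is the barrier for this step, `c12c(cc(OC)c(OC)c2)C([C:8](=[CH2:5])CC1)=O.C[N:2]([CH2:6])C>>c1(cc2c(C(=O)[C:8]([CH2:5][CH2:6][N:2](C)C)CC2)cc1OC)OC`, and how long is the new bond at the saddle point?

The forecaster thought the two partners a very good polar match. That thought came from the structures alone, and I will tell you how the reasoning went on before we turn to what the calculation gives.

What happens here is an addition of a carbon radical to the unsubstituted end of an alkene that bears a carbonyl group.

Look at the labels. C5 is the methylene end of the alkene in the substrate, C8 is the other alkene carbon and is bonded to the ketone carbon, and C6 is the radical carbon, bonded to N2. C5-C6 forms, and C5-C8 turns into a single bond.

The forecaster reasoned that the lone pair on N2 should make this radical strongly nucleophilic. It thought the alkene electron-poor, with a large coefficient at C5 in its low-lying empty orbital. It expected charge transfer from the aminoalkyl fragment to the enone to stabilise the transition state. It thought C5 easy to attack because this carbon carried only hydrogens. It judged that the two methoxy groups would add only a small penalty.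

The addition should trade a carbon-carbon pi bond for a sigma bond and should give a stabilised radical. The forecaster concluded that such a step should be clearly exothermic, with an early transition state and a long forming bond. Counting free energy should add an entropic cost, since the partners would have to tighten into an oriented arrangement.

Now to the calculation. For the energies, barriers count from the two partners' complex, in gas-phase free energy (298 K and 1 atm, low modes treated after Grimme). OrbMol v2 (a neural network potential) yielded energies and coordinates.

For the step as drawn, the calculation yields a 5.2 kcal/mol barrier, and the blind forecast of 6.0 kcal/mol for the barrier came out 0.8 kcal/mol too high. The step also comes with a -18.6 kcal/mol reaction energy, from the first minimum to the last. The barrier is counted from a single arrangement and conformer of the partners, and a lower one is not ruled out.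

Next, the geometry. The reactant side shows C5-C8 of length 1.33 Å at the reactant end and N2-C6 at 1.37 Å at the reactant end of the path. The optimised product has C5-C6 measuring 1.55 Å in the path's last minimum, C5-C8 at 1.48 Å at the path's end and N2-C6 at 1.45 Å at the product end. The transition state shows a C5-C8 separation of 1.35 Å at the saddle and N2-C6 at 1.36 Å at the saddle point. The forming bond in that same structure gives the answer to your second question, C5-C6 at 2.50 Å in the transition structure, and the guess of 2.37 Å for C5-C6 turned out 0.13 Å too short. The potential approximates ωB97M-V in def2-TZVPD.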